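The forecaster saw the structures, the bonds that change, the level, the medium and the question. It saw no number of the calculation. I start where it started, with the drawing. The step as drawn: `[CH:5]#[N+:4][CH2-:6].COC[C:2]1=[CH:8]CCCC1>>COC[C@@:2]12CCCC[C@@H:8]1[CH:5]=[N:4][CH2:6]2`

The step drawn here, read from left to right, is a 1,3-dipolar cycloaddition of a nitrile ylide to an alkene.

Partner A is `[CH:5]#[N+:4][CH2-:6]`, which bears N4, C5 and C6, and partner B is `COC[C:2]1=[CH:8]CCCC1`, which bears C2 and C8. I read the atoms one by one. In partner A, N4 stands between C5 and C6. C5 carries one hydrogen and C6 carries two. N4 bears the formal positive charge and C6 the formal negative one. In partner B, C2 and C8 share the double bond of a six-membered ring. C2 carries the methoxymethyl group. C8 carries one hydrogen. Two bonds form: C5-C8 and C6-C2. C2 ends up bonded to four carbons. The product gains a five-membered ring fused to the six-membered one.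

Now the forecaster's reasoning. The forecaster reasoned that a nitrile ylide should be among the most reactive dipoles. It thought the highest occupied orbital of partner A would lie high. That should let partner A add readily even to an unactivated alkene. The forecaster judged that partner B would pair poorly with a nucleophilic dipole. It expected the methoxymethyl group and two ring carbons to shield C2 from the incoming terminus. The forecaster concluded that the barrier should stand clearly above the parent case and still be low. It assumed that the surroundings of C2 would hold the C6-C2 contact long. It expected the slim carbon C5 to approach C8 closely. The forecaster concluded that C5-C8 should be the shorter forming bond and C6-C2 the longer one. It concluded that a low barrier, a strongly exothermic ring closure and two long bonds should mean an early transition state.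

Now I turn to the calculation. The setting, unless another is named: electronic energy, ωB97M-V/def2-TZVP//B3LYP-D3(BJ)/def2-SVP, the gas phase, with a barrier measured from the separated molecules. I take the orbitals first. The gap from the HOMO of partner A to the LUMO of partner B at B3LYP-D3(BJ)/def2-SVP, 6.1 eV, and the gap from the HOMO of partner B to the LUMO of partner A at B3LYP-D3(BJ)/def2-SVP, 6.2 eV, are about the same. Then the energy. Bending the partners costs something, so I start there. The electronic distortion energy of partner B at B3LYP-D3(BJ)/def2-SVP in the gas phase, 8.1 kcal/mol, is smaller than that of partner A, 13.9 kcal/mol. Against that stands an electronic interaction energy of -12.5 kcal/mol between the two distorted partners at the transition state at B3LYP-D3(BJ)/def2-SVP in the gas phase. The 13.9 kcal/mol of electronic energy to distort partner A, the 8.1 kcal/mol of electronic energy to distort partner B and the electronic interaction energy of -12.5 kcal/mol between them add up to the barrier of 9.5 kcal/mol in electronic energy above the separated molecules at B3LYP-D3(BJ)/def2-SVP in the gas phase. One height remains, and it is the one I keep. The calculation arrives at a barrier that comes to 12.5 kcal/mol above the separated molecules, in electronic energy at ωB97M-V/def2-TZVP//B3LYP-D3(BJ)/def2-SVP in the gas phase. The blind forecast of 10.0 kcal/mol for the barrier in electronic energy above the separated molecules at ωB97M-V/def2-TZVP//B3LYP-D3(BJ)/def2-SVP in the gas phase turned out 2.5 kcal/mol too low. I note the whole step as well, with a -73.9 kcal/mol reaction energy between the separate, relaxed molecules of the two sides, in electronic energy at ωB97M-V/def2-TZVP//B3LYP-D3(BJ)/def2-SVP in the gas phase.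

Next I check the saddle point itself. The transition state has a single imaginary frequency of 441i cm-1. Now the lengths, one bond at a time. The optimised structure has C5-C8 measuring 2.38 Å at the transition state. The forecast of 2.25 Å for C5-C8 turned out 0.13 Å too short, which counts as a hit. The other forming bond shows C6-C2 measuring 2.42 Å. The forecast of 2.55 Å for C6-C2 turned out 0.13 Å too long, which counts as a hit. Side by side, C5-C8 at the transition state, 2.38 Å, is shorter than C6-C2, 2.42 Å. For scale, I set beside them C5-C8 measuring 1.52 Å at the product end of the path and C6-C2 measuring 1.55 Å.

Lengths alone leave me short of a reading, so I go to the bonds themselves. By bond order is meant the Wiberg bond order in the IAO basis, by charge the IAO charge, at B3LYP-D3(BJ)/def2-SVP. With that settled, I read a bond order of 0.27 for C5-C8 at the transition state and a bond order of 0.26 for C6-C2. I also read a bond order of 1.58 for C8-C2 and a bond order of 1.43 for N4-C6. On average the two forming bonds stand at 27% of their change in bond order. Along the path C5-C8 and C6-C2 change together. I note a synchronicity of 0.98 at the transition state. The path has a single stage. Charge crosses between the partners too. Partner A has given up 0.07 e of charge at the transition state, and partner B has taken up 0.07 e of charge at the transition state. One question is left: where on the path does this saddle point stand? The blind forecast that the transition state would be early holds: this is an early transition state.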